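`C[Se@:2](=[O:5])[C:9](C)(CCC(F)(F)F)[CH3:6]>>C[Se:2][OH:5].C[C:9](CCC(F)(F)F)=[CH2:6]`

`COCCC[C:9](C)([CH3:6])[Se@:2](C)=[O:5]>>COCCC[C:9](C)=[CH2:6].C[Se:2][OH:5]`

As drawn, from left to right, either reaction is a selenoxide syn elimination.

One group separates the two starting materials: the trifluoromethyl member ends its side chain in a trifluoromethyl group, and the methoxymethyl member ends it in a methoxymethyl group, a methylene carrying an oxygen with a methyl on it. Everything else in the two drawings is the same. In each, the group hangs on the second methylene carbon out from C9, with two plain chain carbons between it and C9. It sits on no atom that gains or loses a bond, and on no neighbour of one. Each starting material is a methyl selenoxide: selenium Se2 bears a methyl group, a double bond to oxygen O5 and a single bond to C9. C9 carries no hydrogen; besides Se2 it bears two methyl groups and the side chain. One of those methyl carbons is C6, and H6 is one of its hydrogens. In the reaction O5 picks up H6: H6-O5 forms, while H6-C6 and C9-Se2 break. C6-C9 rises to a double bond, and Se2-O5 drops to a single bond. Two products leave: a small selenium compound, in which Se2 keeps its methyl group and carries a hydroxyl group made of O5 and the former H6, and an alkene with C6 as its terminal methylene and C9 bearing the remaining methyl group and the side chain.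

A gap is called only where it is larger than 1.0 kcal/mol; all barriers here are electronic energies in the gas phase; either member's barrier starts from the reactant at its lowest located minimum; one set of geometries, from B3LYP-D3(BJ)/def2-SVP, serves both levels.

The barriers at B3LYP/def2-SVP are 17.1 kcal/mol for the trifluoromethyl member and 15.6 kcal/mol for the methoxymethyl member; the gap is 1.5 kcal/mol, and the lower barrier is the methoxymethyl member's.

At B3LYP-D3(BJ)/def2-SVP, the trifluoromethyl member has a barrier of 18.1 kcal/mol and the methoxymethyl member one of 19.9 kcal/mol: the two lie 1.8 kcal/mol apart, and the trifluoromethyl member has the lower barrier.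

Set against B3LYP/def2-SVP, B3LYP-D3(BJ)/def2-SVP moves the trifluoromethyl member's barrier by +1.0 kcal/mol and the methoxymethyl member's by +4.3 kcal/mol; with its sign, as the methoxymethyl member's barrier less the trifluoromethyl member's, the gap reads -1.5 kcal/mol and then +1.8 kcal/mol: a move of 3.3 kcal/mol.

Over 76 counted pairs, made of 74 reactions of this class, 1.0 kcal/mol is the median size of a barrier's move and 0.6 kcal/mol that of a gap's; eight of ten gaps move by 1.3 kcal/mol or less; the order that is called at B3LYP/def2-SVP, in 47 pairs, stands at B3LYP-D3(BJ)/def2-SVP in 39, is turned round in 2 and is too close to call in 6; this pair is among those counted.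

As for a further pair of this class, the gap at B3LYP-D3(BJ)/def2-SVP is estimated as the gap at B3LYP/def2-SVP, plus or minus 1.3 kcal/mol in eight cases of ten; the barriers themselves move somewhat further: 1.0 kcal/mol in the median against 0.6 kcal/mol, less than twice as far; what is counted is what the change of level does to a pair's gap, not the error of either level.

For this pair the gap's move is 3.3 kcal/mol: beyond the 1.3 kcal/mol that covers eight cases of ten; the pair's order turns: the methoxymethyl member has the lower barrier at B3LYP/def2-SVP, the trifluoromethyl member at B3LYP-D3(BJ)/def2-SVP.

How often such an estimate holds was counted on some computed cases of the class; for further cases it may hold less often.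

The barriers are better taken from ωB97M-V/def2-TZVP, which on the same geometries gives 25.7 kcal/mol for the trifluoromethyl member and 25.7 kcal/mol for the methoxymethyl member. By those values the two barriers are too close to rank.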